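`CC(=O)N(C)c1ccccc1[C:4]1=[CH:8][C:7](=[O:9])[C:10](=[O:5])[O:6]1>>CC(=O)N(C)c1ccccc1[C:4]([CH:8]=[C:7]=[O:9])=[O:6].[C-:10]#[O+:5]`

`c1ccc([C:4]2=[CH:8][C:7](=[O:9])[C:10](=[O:5])[O:6]2)c(C2OCCO2)c1>>c1ccc([C:4]([CH:8]=[C:7]=[O:9])=[O:6])c(C2OCCO2)c1.[C-:10]#[O+:5]`

One class holds both reactions shown: taken from left to right as drawn, either one is a loss of carbon monoxide from a furan-2,3-dione to an alpha-oxoketene.

Same in both: the left-hand side is a single molecule, a five-membered furan-2,3-dione ring with a benzene ring attached, and the benzene ring carries one other group on the carbon next to the attachment point. Ring atoms in order: C4, C8, C7, C10, O6, with O9 on C7, O5 on C10 and the benzene ring on C4. The right-hand side is two molecules: the alpha-oxoketene, where C4 bears O6 and the benzene ring and is joined through C8 to C7 and O9, and carbon monoxide, made of C10 and O5. Two bonds break, O6-C10 and C10-C7. O6-C4 rises to a double bond, C7-C8 rises to a double bond, C8-C4 drops to a single bond, and C10-O5 rises to the triple bond of carbon monoxide. The one changed group: the acetyl(methyl)amino member has an acetyl(methyl)amino group, bound through its nitrogen, and the 1,3-dioxolan-2-yl member has a 1,3-dioxolan-2-yl group, bound through the ring carbon between its two oxygens. On each side the group sits further off from the atoms whose bonds change: two benzene ring carbons stand between it and C4.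

Lower means more negative or less positive, and a lower member is named only where the two differ by more than 1.0 kcal/mol; one definition serves both members: right-hand side less left-hand side, taken between the separate, relaxed molecules of the two sides; what is compared throughout is the electronic reaction energy in the gas phase; structures are not part of the comparison: reactants and products are those optimised at B3LYP-D3(BJ)/def2-SVP for both levels.

For the reaction energy at M06-2X/def2-TZVP the calculation returns 13.8 kcal/mol for the acetyl(methyl)amino member and 14.9 kcal/mol for the 1,3-dioxolan-2-yl member: a difference of 1.1 kcal/mol, and the acetyl(methyl)amino member lies lower.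

The acetyl(methyl)amino member's reaction energy at ωB97M-V/def2-TZVP amounts to 13.4 kcal/mol, the 1,3-dioxolan-2-yl member's to 14.4 kcal/mol: a difference of 1.0 kcal/mol, too close to call.

Run the 1,3-dioxolan-2-yl member's reaction forwards and the acetyl(methyl)amino member's backwards, on paper: the energy of that exchange is the 1,3-dioxolan-2-yl member's reaction energy less the acetyl(methyl)amino member's.

The shifts from M06-2X/def2-TZVP to ωB97M-V/def2-TZVP are -0.4 kcal/mol (the acetyl(methyl)amino member) and -0.5 kcal/mol (the 1,3-dioxolan-2-yl member): the difference goes from +1.1 kcal/mol to +1.0 kcal/mol, a change of 0.1 kcal/mol.

Within the class (345 counted pairs from 238 reactions), the median sizes are 0.6 kcal/mol for the shift of a reaction energy and 0.2 kcal/mol for the change of a difference; in eight pairs out of ten the change stays at 0.7 kcal/mol or less; 197 pairs can be ranked at M06-2X/def2-TZVP, and at ωB97M-V/def2-TZVP the ranking is unchanged in 184, reversed in none and lost, as too close, in 13; this pair was itself counted.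

In the case of one more pair from this class, take the difference at ωB97M-V/def2-TZVP to be its value at M06-2X/def2-TZVP: within 0.7 kcal/mol of that value eight times out of ten; of the 197 ranked pairs the ranking survives in 184; for a single reaction energy the median shift is 0.6 kcal/mol, two times the difference's 0.2 kcal/mol or more; agreement between the two settings is counted; the accuracy of either level is a separate matter.

Held against that rule, this pair's difference changes by 0.1 kcal/mol, within the rule's 0.7 kcal/mol; the ranking that can be given at M06-2X/def2-TZVP, with the acetyl(methyl)amino member lower, is too close to call at ωB97M-V/def2-TZVP.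

How often such an estimate holds was counted on some computed cases of the class; for further cases it may hold less often.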